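Look at the groups on the reacting atoms in `[CH:6]#[N+:5][CH2-:8].CC(C)(C)[CH:4]=[C:1](C)C>>CC(C)(C)[C@H:4]1[CH2:8][N:5]=[CH:6][C:1]1(C)C`. C4 carries a tert-butyl group and one hydrogen, and its neighbour C1 carries two methyl groups. In the other molecule, C8 is a methylene end with the formal negative charge, bonded to N5, which holds the formal positive charge; C6, the other neighbour of N5, carries one hydrogen.

What must change? C6-C1 forms, C8-C4 forms, C1-C4 drops to a single bond, and N5-C6 drops from a triple to a double bond. Now count the atoms in the product: C1, C4, C8, N5 and C6 make a five-membered ring, with the tert-butyl group on C4 and both methyl groups on C1. As drawn, from left to right, this step is a 1,3-dipolar cycloaddition of a nitrile ylide to an alkene.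

The saddle point and the minima on both sides were optimised at B3LYP-D3(BJ)/def2-SVP, and every other level you meet today is a single point on those structures. So you have open questions. How high is the barrier, how far does that number differ from one level to the next, and what about the reaction energy? For everything that comes now, note that the level is B3LYP-D3(BJ)/def2-SVP in the gas phase, the energies are given in electronic energy and a barrier is counted from the separated molecules, unless something else is named.

What does the geometry's own level say? The calculation gives a 9.1 kcal/mol barrier at B3LYP-D3(BJ)/def2-SVP in the gas phase, in electronic energy, above the separated molecules. For the step as a whole, it finds a -66.6 kcal/mol reaction energy at B3LYP-D3(BJ)/def2-SVP in the gas phase, in electronic energy, between the separate, relaxed molecules of the two sides.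

Now take the other levels in the order their names suggest. Which one keeps the same basis set? That is the next level, and with it you reach an 8.4 kcal/mol barrier at PBE0-D3(BJ)/def2-SVP//B3LYP-D3(BJ)/def2-SVP in the gas phase, in electronic energy, above the separated molecules. With B3LYP-D3(BJ)/def2-SVP as the reference, PBE0-D3(BJ)/def2-SVP//B3LYP-D3(BJ)/def2-SVP moves the barrier, counted from the separated molecules, by no more than 0.7 kcal/mol, in electronic energy in the gas phase: the two values count as about the same. For the step as a whole, this single point yields a -76.5 kcal/mol reaction energy at PBE0-D3(BJ)/def2-SVP//B3LYP-D3(BJ)/def2-SVP in the gas phase, in electronic energy, between the separate, relaxed molecules of the two sides.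

What about a different basis set as well? Two levels share one, so take them as a pair. The first of the pair puts the climb at a 10.6 kcal/mol barrier at M06-2X/6-311+G(d,p)//B3LYP-D3(BJ)/def2-SVP in the gas phase, in electronic energy, above the separated molecules. With B3LYP-D3(BJ)/def2-SVP as the reference, M06-2X/6-311+G(d,p)//B3LYP-D3(BJ)/def2-SVP gives a barrier, counted from the separated molecules, that is 1.5 kcal/mol higher, in electronic energy in the gas phase. Over the whole step, it yields a -73.2 kcal/mol reaction energy at M06-2X/6-311+G(d,p)//B3LYP-D3(BJ)/def2-SVP in the gas phase, in electronic energy, between the separate, relaxed molecules of the two sides.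

And the remaining level? This single point arrives at an 11.8 kcal/mol barrier at ωB97X-D/6-311+G(d,p)//B3LYP-D3(BJ)/def2-SVP in the gas phase, in electronic energy, above the separated molecules. With B3LYP-D3(BJ)/def2-SVP as the reference, ωB97X-D/6-311+G(d,p)//B3LYP-D3(BJ)/def2-SVP gives a barrier, counted from the separated molecules, that is 2.7 kcal/mol higher, in electronic energy in the gas phase. Over the whole step, you get a -75.0 kcal/mol reaction energy at ωB97X-D/6-311+G(d,p)//B3LYP-D3(BJ)/def2-SVP in the gas phase, in electronic energy, between the separate, relaxed molecules of the two sides.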